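What could be seen before any calculation, and what stayed hidden? The forecaster had the two drawn structures, the reactant `NC[C:9]1([CH2:4][NH2:8])O[C:5]1=O` and the product `NC[C:9](O[C:5](=O)[NH2:8])=[CH2:4]`, the list of bonds that change, and the level and medium. It had no energy, no distance and no bond order.

What do the drawings alone say? In the reactant, C9 and C5 sit with an oxygen in a ring of three atoms, and C9 carries two aminomethyl arms, one of them made of C4 and N8. Between reactant and product C5-N8 forms, C5-C9 breaks, and N8-C4 breaks. C9-C4 rises to a double bond. The reacting atoms C5, N8, C4 and C9 make a ring of four atoms at the saddle point.

How did the reasoning go toward a barrier? The forecaster reasoned that three bonds changing in one cyclic array should be costly. It thought that the opening of the small ring and the gain from the new groups of the product would offset part of this cost. A height between these two pulls was what it guessed.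

What of the geometry? The forecaster pictured the amine nitrogen as a good nucleophile and C5 as an electrophile, so that N8 would begin to bind C5 while its old bond to C4 should be stretched only moderately. It expected C5-C9, by contrast, to be opened substantially at the saddle point. In overall bond reorganisation the forecaster judged that the transition state would be central.

Which distances have to be known to test this? The calculation gives 1.53 Å for C5-N8 and 1.64 Å for C5-C9 and 1.99 Å for N8-C4 at the transition state.

Distances alone leave open how much bonding is left, and that needs a definition: the bond orders are of Wiberg's kind, in the IAO basis and the charges are IAO charges, at B3LYP-D3(BJ)/def2-SVP on the data set's geometries. With it the calculation gives a C5-N8 bond order of 0.83 at the transition state, beside a C5-C9 bond order of 0.57 and an N8-C4 bond order of 0.48. On the two breaking bonds, the bond order of N8-C4 at the transition state, 0.48, is smaller than that of C5-C9, 0.57. On how much of each change is made: C5-N8 has made 68% of its change in bond order at the transition state, and C5-C9 has made 38% of its change in bond order. For the third bond, N8-C4 has made 53% of its change in bond order. For the ring bond against the new bond, at the transition state, C5-C9 is less advanced than C5-N8. As an overall figure, on average the three forming and breaking bonds stand at 53% of their change in bond order at the transition state.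

Next the energies, and what has to be fixed before one is quoted? For all of them, what follows is electronic energy at B3LYP-D3/TZVP in the gas phase wherever nothing else is named, with each barrier counted from the reactant as the data set optimised it on its own. The energies are the RGD1 data set's own, at B3LYP-D3/TZVP; the set assigned the saddle point to this reaction with a trained classifier and reports no path followed from it at a DFT level; bond orders and charges are ours, at B3LYP-D3(BJ)/def2-SVP on the data set's geometries. The calculation then gives a barrier of 53.0 kcal/mol in electronic energy at B3LYP-D3/TZVP in the gas phase (above the reactant as the data set optimised it on its own). Between the two sides it gives a reaction energy of -30.7 kcal/mol in electronic energy at B3LYP-D3/TZVP in the gas phase (between the molecules of the two sides, each as the data set optimised it on its own). For the way back it gives an 83.6 kcal/mol reverse barrier in electronic energy at B3LYP-D3/TZVP in the gas phase (above the product as the data set optimised it on its own).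

Now the guesses, one at a time. On the height: the blind forecast of 35.0 kcal/mol for the barrier in electronic energy at B3LYP-D3/TZVP in the gas phase (above the reactant as the data set optimised it on its own) came out 18.0 kcal/mol too low. On the ring bond: the blind forecast of 2.15 Å for C5-C9 at the transition state came out 0.51 Å too long. On the bond from nitrogen to the methylene carbon: the forecast of 1.95 Å for N8-C4 came out 0.04 Å too short, which counts as a hit. On where the saddle point stands: the blind forecast that the transition state would be central holds: the saddle point is central.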